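Question: which bonds change between the labelled atoms when this sulfine meets this alkyne, and what does each reacting atom bear in the product?

The reaction as drawn, `CCC/[C:2](C)=[S+:5]/[O-:3].CC[C:7]#[C:6]C>>CCC[C@@:2]1(C)[S:5][O:3][C:7](CC)=[C:6]1C`, has a methyl group and a propyl group on C2, a methyl group on C6 and an ethyl group on C7. As drawn, from left to right, this step is a 1,3-dipolar cycloaddition of a sulfine (a thiocarbonyl oxide) to an alkyne.

In the sulfine `CCC/[C:2](C)=[S+:5]/[O-:3]`, C2 is drawn with a double bond to S5, and S5 is joined to O3 by a single bond. S5 carries the formal positive charge and O3 the formal negative charge. None of the reacting atoms bears a hydrogen. In the alkyne `C[C:6]#[C:7]CC`, a triple bond joins C6 and C7, and the two ends of that bond differ by the groups they carry.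

Two bonds form. C2-C6 is a new bond between the carbon end of the sulfine and the alkyne carbon with the methyl group. O3-C7 is a new bond between the oxygen end of the sulfine and the alkyne carbon with the ethyl group. C2-S5 drops to a single bond, and C6-C7 drops to a double bond. S5-O3 is drawn as a single bond on both sides of the arrow. Every atom of both reactants stays in the product.

The product `CCC[C@@:2]1(C)[S:5][O:3][C:7](CC)=[C:6]1C` holds a new five-membered ring, closed through C2, S5, O3, C7 and C6, and it carries neither formal charge. C2 now bears four different groups, namely methyl, propyl, S5 and C6, and is drawn with one configuration. C7 now bears O3 beside its ethyl group, and C6 bears C2 beside its methyl group.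

B3LYP-D3(BJ)/def2-SVP, gas phase, for energies, geometries and harmonic frequencies alike; in this class two molecules meet at the saddle point, and both barriers count from the separated molecules. Added here is the change in zero-point energy, the energy that a molecule's vibrations keep even at absolute zero. This reaction's barrier: 16.8 kcal/mol in electronic energy, 17.9 kcal/mol with zero-point energy; the correction is +1.1 kcal/mol. Over 615 counted reactions of the class: a median of +1.0 kcal/mol, +0.7 kcal/mol to +1.3 kcal/mol for four in five. For a further reaction of the class: its electronic barrier plus 1.0 kcal/mol, margin 0.3 kcal/mol: enough in at least four of five counted reactions. For this reaction the sum is 17.8 kcal/mol, the computed barrier 17.9 kcal/mol: a gap of 0.1 kcal/mol, inside the margin. A basis as small as def2-SVP describes oxidised sulfur poorly. This step's electronic barrier is better taken from ωB97M-V/def2-TZVP, which on the same geometries gives 26.4 kcal/mol.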